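Let us start from the two structures on the board. The diene `Cl/[CH:8]=[CH:3]/[CH:7]=[CH2:4]` carries a chlorine atom on C8, one of its two terminal carbons; the other terminus, C4, is a plain methylene end. Between them stand C3 and C7, each with one hydrogen. The partner `C/[CH:9]=[CH:6]/C#N` has a double bond C6-C9 with a cyano group on C6 and a methyl group on C9.

Now we look at the product, `C[C@H:9]1[C@@H:8](Cl)[CH:3]=[CH:7][CH2:4][C@@H:6]1C#N`. The two new bonds are C4-C6 and C8-C9. So the unsubstituted end of the diene is joined to the carbon that bears the cyano group, and the chlorinated end to the carbon that bears the methyl group. C7-C3 rises to a double bond. C4-C7 drops to a single bond. C3-C8 drops to a single bond, and C6-C9 drops to a single bond as well. The product as drawn is a cyclohexene with chlorine, methyl and cyano on three neighbouring ring carbons.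

At the saddle point the reacting atoms form a ring of six atoms, and the arrangement that was located is the exo one. The saddle point and the minima on both sides were optimised at B3LYP-D3(BJ)/def2-SVP in the gas phase; every other level we write down is a single point on those structures.

What is open for us? How high is the barrier at the level of the optimisation? What do the other levels give for the same step? And what does each level give for the reaction energy?

Before any energy goes on the board, the convention: what follows is electronic energy at B3LYP-D3(BJ)/def2-SVP in the gas phase wherever nothing else is named, with each barrier counted from the separated molecules.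

For the barriers we go through the levels by name, and the barrier in electronic energy above the separated molecules in the gas phase, always with the saddle point and the minima on both sides as optimised at B3LYP-D3(BJ)/def2-SVP, comes to 14.0 kcal/mol at B3LYP-D3(BJ)/def2-SVP, 17.9 kcal/mol at B3LYP-D3(BJ)/def2-TZVP, 12.2 kcal/mol at PBE0-D3(BJ)/def2-SVP, 20.2 kcal/mol at ωB97M-V/def2-TZVP, 18.3 kcal/mol at ωB97X-D/def2-SVP and 22.0 kcal/mol at ωB97X-D/def2-TZVP.

The reaction energies get their own corner of the board. At the geometry's own level we write a reaction energy of -42.2 kcal/mol in electronic energy between the separate, relaxed molecules of the two sides at B3LYP-D3(BJ)/def2-SVP in the gas phase. Next we write a reaction energy of -34.7 kcal/mol in electronic energy between the separate, relaxed molecules of the two sides at B3LYP-D3(BJ)/def2-TZVP//B3LYP-D3(BJ)/def2-SVP in the gas phase. Beside it we put a reaction energy of -51.7 kcal/mol in electronic energy between the separate, relaxed molecules of the two sides at PBE0-D3(BJ)/def2-SVP//B3LYP-D3(BJ)/def2-SVP in the gas phase. Then comes a reaction energy of -44.6 kcal/mol in electronic energy between the separate, relaxed molecules of the two sides at ωB97M-V/def2-TZVP//B3LYP-D3(BJ)/def2-SVP in the gas phase. The remaining pair is a reaction energy of -49.7 kcal/mol in electronic energy between the separate, relaxed molecules of the two sides at ωB97X-D/def2-SVP//B3LYP-D3(BJ)/def2-SVP in the gas phase and a reaction energy of -42.5 kcal/mol in electronic energy between the separate, relaxed molecules of the two sides at ωB97X-D/def2-TZVP//B3LYP-D3(BJ)/def2-SVP in the gas phase.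

Now the shifts of the barrier against the geometry's own level, in the same order of names. In electronic energy in the gas phase, the change from B3LYP-D3(BJ)/def2-SVP to B3LYP-D3(BJ)/def2-TZVP//B3LYP-D3(BJ)/def2-SVP raises the barrier, counted from the separated molecules, by 3.9 kcal/mol. In electronic energy in the gas phase, the change from B3LYP-D3(BJ)/def2-SVP to PBE0-D3(BJ)/def2-SVP//B3LYP-D3(BJ)/def2-SVP lowers the barrier, counted from the separated molecules, by 1.8 kcal/mol. In electronic energy in the gas phase, the change from B3LYP-D3(BJ)/def2-SVP to ωB97M-V/def2-TZVP//B3LYP-D3(BJ)/def2-SVP raises the barrier, counted from the separated molecules, by 6.2 kcal/mol. In electronic energy in the gas phase, the change from B3LYP-D3(BJ)/def2-SVP to ωB97X-D/def2-SVP//B3LYP-D3(BJ)/def2-SVP raises the barrier, counted from the separated molecules, by 4.3 kcal/mol. In electronic energy in the gas phase, the change from B3LYP-D3(BJ)/def2-SVP to ωB97X-D/def2-TZVP//B3LYP-D3(BJ)/def2-SVP raises the barrier, counted from the separated molecules, by 7.9 kcal/mol.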